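`FC(F)(F)[C:7]#[N+:3][S-:1].C[C:8]1=[CH:2]CCCC1=O>>C[C@@:8]12C(=O)CCC[C@@H:2]1[C:7](C(F)(F)F)=[N:3][S:1]2`

`C[C:7]#[N+:3][S-:1].C[C:8]1=[CH:2]CCCC1=O>>C[C:7]1=[N:3][S:1][C@:8]2(C)C(=O)CCC[C@H:2]12`

Each of the two reactions drawn here, read from left to right, is a 1,3-dipolar cycloaddition of a nitrile sulfide to an alkene.

The trifluoromethyl member and the methyl member start from the same alkene, a six-membered ring ketone. Its ring carbon C8 stands next to the carbonyl carbon, carries a methyl group and is double-bonded to C2, a ring carbon with one hydrogen. Three methylene groups complete the ring between C2 and the carbonyl carbon. The other molecule in each reaction is a nitrile sulfide with the atom chain C7, N3, S1: C7 is triple-bonded to N3, N3 bears a positive formal charge, and S1, at the end of the chain, bears a negative one.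

In both members two bonds form, C7-C2 and S1-C8, and none breaks outright as drawn. C7-N3, triple in the nitrile sulfide, is a double bond in the product; C2-C8, double in the alkene, is a single bond there.

The one group that is changed is the group on C7: trifluoromethyl in the trifluoromethyl member, methyl in the methyl member. It sits directly on a reacting atom, and C7 gains the new bond to C2.

Each product is neutral and holds two fused rings, the old six-membered ketone ring and a new five-membered ring. The new ring runs through S1, N3, C7, C2 and C8, and the two rings share C2-C8.

The kind of energy and the medium stay the same throughout: electronic energy, in the gas phase; a barrier means, for both members, the height above the separated molecules; one set of geometries, from B3LYP-D3(BJ)/def2-SVP, serves both levels; which barrier is the lower is said only for gaps over 1.0 kcal/mol.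

For the trifluoromethyl member the barrier at M06-2X/def2-TZVP is 5.4 kcal/mol, for the methyl member it is 10.6 kcal/mol; between the two lies a gap of 5.2 kcal/mol, the trifluoromethyl member being the lower.

At ωB97M-V/def2-TZVP the calculation gives 4.2 kcal/mol for the trifluoromethyl member and 9.1 kcal/mol for the methyl member; the gap is 4.9 kcal/mol, and the lower barrier is the trifluoromethyl member's.

The change from M06-2X/def2-TZVP to ωB97M-V/def2-TZVP moves the trifluoromethyl member's barrier by -1.2 kcal/mol and the methyl member's by -1.5 kcal/mol; the gap between the two, counted as the methyl member's barrier less the trifluoromethyl member's, changes from +5.2 kcal/mol to +4.9 kcal/mol, by 0.3 kcal/mol.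

Across 1,039 counted pairs of 586 reactions in this class, a barrier's move has a median size of 1.3 kcal/mol, a gap's move one of 0.3 kcal/mol, and eight of ten gaps move by no more than 0.5 kcal/mol; of the 696 pairs whose gap is called at M06-2X/def2-TZVP, the order at ωB97M-V/def2-TZVP is the same in 641, the reverse in none and too close to call in 55; this pair is among those counted.

Where a further pair of the class comes in, the estimate of the gap at ωB97M-V/def2-TZVP is the gap at M06-2X/def2-TZVP, to within 0.5 kcal/mol in eight cases of ten; the barriers themselves move at least twice as far: 1.3 kcal/mol in the median against 0.3 kcal/mol; these numbers leave aside how near either level comes to the truth.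

For this pair the gap's move is 0.3 kcal/mol: within the 0.5 kcal/mol that covers eight cases of ten; the order of the two holds, with the trifluoromethyl member the lower at M06-2X/def2-TZVP as at ωB97M-V/def2-TZVP.

How often such an estimate holds was counted on some computed cases of the class; for further cases it may hold less often.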